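`C[C:6]#[N+:9][S-:4].C1CC[C:1](=[O:8])C1`

A methyl group sits on C6 of the nitrile sulfide, and C1 of the ketone carries two methylene groups of its ring: `C[C:6]#[N+:9][S-:4].C1CC[C:1](=[O:8])C1>>C[C:6]1=[N:9][S:4][C:1]2(CCCC2)[O:8]1`.

As drawn, from left to right, this step is a 1,3-dipolar cycloaddition of a nitrile sulfide to a carbonyl group.

On the left stand two molecules. In the nitrile sulfide, C6 is joined to N9 by a triple bond and N9 to S4 by a single bond, with a formal positive charge on N9 and a formal negative charge on S4. The other molecule is cyclopentanone, a five-membered ring of carbon atoms in which C1 is double-bonded to O8. On the right stands one molecule, with no formal charge on N9 or S4. Two bonds form: C6-O8 and S4-C1. The new ring has five members: O8, C6, N9, S4 and C1. O8-C1 drops to a single bond, and C6-N9, triple on the left, is drawn double on the right. No bond is lost outright. C1 belongs to both rings of the product and bears O8 and S4 as well as its two ring neighbours.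

One set of geometries, optimised at B3LYP-D3(BJ)/def2-SVP, serves both levels; the comparison is of electronic energies in the gas phase; each reaction energy is taken between the separate, relaxed molecules of the two sides.

The reaction energy of this step is -30.0 kcal/mol at B3LYP-D3(BJ)/def2-SVP, -36.9 kcal/mol at ωB97M-V/def2-TZVP; that is a shift of -6.9 kcal/mol.

Over 63 counted steps of this class, the shift has a median of -8.3 kcal/mol, eight of ten from -10.0 kcal/mol to -6.9 kcal/mol; this step, one of those counted, lies at the upper end of that span.

As to a further step of the class, take 8.3 kcal/mol off the value at B3LYP-D3(BJ)/def2-SVP, and the result estimates its reaction energy at ωB97M-V/def2-TZVP, give or take 1.7 kcal/mol, as far as that span reaches from the median; the margin tells how well the one level can stand in for the other in this class, not how accurate either is.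

Applied to this step, the rule turns -30.0 kcal/mol into -38.3 kcal/mol (less 8.3 kcal/mol), where ωB97M-V/def2-TZVP gives -36.9 kcal/mol, 1.4 kcal/mol away, inside the margin.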